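`C=[C:8]([CH:9]=[C:6]=[CH2:2])[NH:1]C`

Start with what hangs on the reacting atoms of `C=C([CH:9]=[C:6]=[CH2:2])[NH:1]C`. N1 carries a methyl group and one hydrogen, H1. It is bonded to C8, a carbon that also holds a terminal methylene group by a double bond. From C8 an allene arm runs out: C9, then the central carbon C6, then the methylene end C2. The same molecule can go two ways from here.

On path 2, written `C=C([CH:9]=[C:6]=[CH2:2])[NH:1]C>>C=C1[CH-:9][C:6](=[CH2:2])[NH+:1]1C`, one new bond is made: N1-C6 forms. The ring that closes has four atoms, and the product `C=C1[CH-:9][C:6](=[CH2:2])[NH+:1]1C` is drawn with a positive formal charge on nitrogen and a negative one on C9. Nothing leaves the molecule.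

On path 1, written `C=[C:8]([CH:9]=[C:6]=[CH2:2])[NH:1]C>>[CH3:2][C:6]#[CH:9].C=[C:8]=[N:1]C`, the reacting atoms form a ring of six atoms. C2-H1 forms, N1-H1 breaks, and C8-C9 breaks, so the molecule falls into two neutral fragments, `C#CC` and `C=C=NC`.

From the structures alone, the forecaster reasoned that the six-membered hydrogen shift would be geometrically comfortable. It reasoned that the main cost there would be the partial cleavage of the carbon-carbon bond, and that two closed-shell neutral fragments should be acceptable products. The four-membered closure was expected to suffer from the small ring, from poor overlap and from separated charges with no surroundings to support them. The forecaster concluded that path 1 should be the easier one by a clear margin.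

Now to the two saddle points, path 2 to begin with. On terms, by bond order is meant the Wiberg bond order in the IAO basis, by charge the IAO charge, at B3LYP-D3(BJ)/def2-SVP. The calculation finds N1-C6 at 1.85 Å at the transition state of path 2, with -0.19 e on N1 and 0.14 e on C6.

For the fragmentation the calculation gives lengths of 1.23 Å for C2-H1 and 1.55 Å for N1-H1 and 1.98 Å for C8-C9 at the transition state of path 1. On the hydrogen in flight, N1-H1 and C2-H1 are about equally far along at the transition state of path 1. The charges around it come out as 0.20 e on H1 at the transition state of path 1, -0.29 e on N1 and -0.39 e on C2. On the two carbon atoms that part company, the calculation puts 0.16 e on C8 and -0.21 e on C9. As for where the saddle points lie along the way, the transition state is late in both paths.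

How high is each climb? On conventions, what follows is electronic energy at ωB97M-V/def2-TZVP on geometries from B3LYP-D3(BJ)/def2-SVP in the gas phase wherever nothing else is named, with each barrier counted from the minimum at the reactant end of the path. On which path costs what, the blind forecast that path 1 would have the lower barrier does not hold: the barrier in electronic energy above the minimum at the reactant end of the path at ωB97M-V/def2-TZVP//B3LYP-D3(BJ)/def2-SVP in the gas phase on path 1, 69.2 kcal/mol, is higher than that on path 2, 43.9 kcal/mol. By the calculation, the barrier in electronic energy above the minimum at the reactant end of the path at ωB97M-V/def2-TZVP//B3LYP-D3(BJ)/def2-SVP in the gas phase of path 2 lies 25.3 kcal/mol below that of path 1. The verdict reads plainly: path 2 is favoured over path 1, of the paths computed. On the size of the margin, the blind forecast of 15.0 kcal/mol for the gap by which path 1 would lie below the other, both barriers taken in electronic energy above the minimum at the reactant end of the path at ωB97M-V/def2-TZVP//B3LYP-D3(BJ)/def2-SVP in the gas phase, came out 40.3 kcal/mol too large.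

What about the far ends of the two paths? According to the calculation, the reaction energy in electronic energy between the minima at the two ends of the path at ωB97M-V/def2-TZVP//B3LYP-D3(BJ)/def2-SVP in the gas phase on path 2, 32.2 kcal/mol, is higher than that on path 1, 28.8 kcal/mol.

One more check is the geometry's own level. There the calculation gives a 42.6 kcal/mol barrier in electronic energy above the minimum at the reactant end of the path at B3LYP-D3(BJ)/def2-SVP in the gas phase on path 2. The fragmentation has a 66.2 kcal/mol barrier in electronic energy above the minimum at the reactant end of the path at B3LYP-D3(BJ)/def2-SVP in the gas phase on path 1.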